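`CCC(=O)c1cccc[c:3]1[N+:7]#[C-:8]`

How does the isocyano group of this ketone turn into a cyano group, and what barrier stands in the way?

Start with the drawing, ahead of any energy. A benzene ring carries two groups on neighbouring ring carbons. One of them is a propanoyl group, a ketone carbonyl bearing an ethyl chain. The other ring carbon is C3, and it carries the isocyano group: C3 is bonded to the nitrogen N7, and N7 is triple-bonded to the terminal carbon C8. As drawn, N7 bears a formal positive charge and C8 a formal negative one. The whole reaction is written `CCC(=O)c1cccc[c:3]1[N+:7]#[C-:8]>>CCC(=O)c1cccc[c:3]1[C:8]#[N:7]`.

Now read the two ends atom by atom. On the left, the chain runs from C3 to N7 to C8. On the right, it runs from C3 to C8 to N7. Count the neighbours of each atom: in the reactant N7 has two, C3 and C8, while in the product C8 has two, C3 and N7. The two atoms of the group have swapped places, and a triple bond joins them on both sides. The formal charges are gone on the right, where N7 is the terminal atom of a cyano group. The product is therefore an isomer of the reactant, with the same atoms and one connection moved.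

What has to happen, then, is that C8 takes over the place on C3 that N7 holds. Two bonds are touched. C3-C8 forms and C3-N7 breaks, and each of these bonds sits at the ring carbon C3. The propanoyl group is drawn alike on both sides, and the six-membered carbon ring stays as it is. One step joins the two structures, with a saddle point between a minimum on each side.

No structure was relaxed in a solvent: each number there rests on single points at the gas-phase geometries and is set against the gas phase; energies are electronic, at B3LYP-D3(BJ)/def2-SVP, the barrier counted from the minimum at the reactant end of the path; 0.5 kcal/mol or less counts as about the same. For this step the calculation finds a barrier of 41.9 kcal/mol in the gas phase. The conductor-like model raises the barrier by 0.8 kcal/mol in acetonitrile and raises it by 0.4 kcal/mol in toluene: the second counts as about the same as in the gas phase. SMD raises the barrier by 0.3 kcal/mol in acetonitrile and raises it by 0.2 kcal/mol in toluene: both count as about the same as in the gas phase. For each solvent the two continuum models, the conductor-like one and SMD, give barriers within 0.5 kcal/mol of each other. The charges are IAO charges. The labelled atoms are the ring carbon C3 and the nitrogen N7 and carbon C8 of the isocyano group, and at them C3-C8 forms and C3-N7 breaks. At the transition state the labelled atoms bear about as much charge, signs aside, as at the reactant end of the path. Take 100 steps computed alike whose labelled atoms bear about as much charge, signs aside, at the transition state: acetonitrile in the conductor-like model lowers the barrier in 48 of them, leaves it about the same in 35 and raises it in 17; this step is among the 17 with the higher barrier; in SMD acetonitrile leaves this step's barrier about the same.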